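Let us start with what stands on the board. The nitrile oxide `FC(F)(F)[C:3]#[N+:8][O-:5]` has a trifluoromethyl group on C3, and O5 sits at the far end, bonded to N8. The alkene `FC(F)(F)[C:6]1=[CH:7]CCCC1` is a six-membered ring with its double bond between C6 and C7. C6 bears a second trifluoromethyl group and C7 bears a hydrogen. We have two carbons with trifluoromethyl groups, then, and each of them is a reacting atom.

We can lay the two ends of the nitrile oxide across the double bond in two ways. One way is drawn as `FC(F)(F)[C:3]#[N+:8][O-:5].FC(F)(F)[C:6]1=[CH:7]CCCC1>>FC(F)(F)[C:3]1=[N:8][O:5][C@:6]2(C(F)(F)F)CCCC[C@H:7]12`. Here C3-C7 forms and O5-C6 forms, and we call this the trifluoromethyl-bearing carbon at oxygen path. The other way is drawn as `FC(F)(F)[C:3]#[N+:8][O-:5].FC(F)(F)[C:6]1=[CH:7]CCCC1>>FC(F)(F)[C:3]1=[N:8][O:5][C@@H:7]2CCCC[C@:6]12C(F)(F)F`. Here C3-C6 forms and O5-C7 forms, and we call this the trifluoromethyl-bearing carbon at carbon path. On either path C6-C7 drops to a single bond, C3-N8 drops from a triple to a double bond, and a new five-membered ring closes on the six-membered ring.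

What would one look for from the structures alone? The forecaster reasoned that the trifluoromethyl group on C6 would polarize the double bond and make C7 the more electrophilic terminus. The forecaster thought that the electrophilic C3 would pair with C7 and that the nucleophilic O5 would reach C6, but as an argument from polarity this is mistaken, since polarity would match an electrophilic C7 with the nucleophilic O5. The forecaster argued that a bond from C3 to C6 would put two trifluoromethyl-bearing centers on directly bonded atoms. The forecaster reasoned that a bond from oxygen would ask less of C6 because oxygen is small and carries no substituent. The forecaster expected that the trifluoromethyl-bearing carbon at oxygen path would have the lower barrier. The forecaster judged that the gap could be given as one firm number.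

What follows is electronic energy at ωB97M-V/def2-TZVP on geometries from B3LYP-D3(BJ)/def2-SVP in the gas phase, with each barrier counted from the separated molecules, wherever nothing else is named. Turning to the two barriers, the blind forecast that the trifluoromethyl-bearing carbon at oxygen path would have the lower barrier holds: the barrier in electronic energy above the separated molecules at ωB97M-V/def2-TZVP//B3LYP-D3(BJ)/def2-SVP in the gas phase on the trifluoromethyl-bearing carbon at carbon path, 14.6 kcal/mol, is higher than that on the trifluoromethyl-bearing carbon at oxygen path, 13.2 kcal/mol. The blind forecast of 3.0 kcal/mol for the gap by which the trifluoromethyl-bearing carbon at oxygen path would lie below the other, both barriers taken in electronic energy above the separated molecules at ωB97M-V/def2-TZVP//B3LYP-D3(BJ)/def2-SVP in the gas phase, came out 1.6 kcal/mol too large, which counts as a hit. The trifluoromethyl-bearing carbon at oxygen path is favoured over the trifluoromethyl-bearing carbon at carbon path, of the paths computed. On the barriers themselves, the barrier in electronic energy above the separated molecules at ωB97M-V/def2-TZVP//B3LYP-D3(BJ)/def2-SVP in the gas phase of the trifluoromethyl-bearing carbon at oxygen path lies 1.4 kcal/mol below that of the trifluoromethyl-bearing carbon at carbon path.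

Now we look at the saddle points. Each holds the reacting atoms in a ring of five atoms. The optimised structure of one shows C3-C7 at 2.18 Å and O5-C6 at 2.45 Å at the transition state of the trifluoromethyl-bearing carbon at oxygen path, and on the other path we find C3-C6 at 2.26 Å and O5-C7 at 2.28 Å at the transition state of the trifluoromethyl-bearing carbon at carbon path.

Next we put the two saddle points side by side on charge. By bond order is meant the Wiberg bond order in the IAO basis, by charge the IAO charge, at B3LYP-D3(BJ)/def2-SVP. The transition state is early in both paths. The two paths are about the same in the charge on C3 and the charge on O5, all at the transition state. Our attention goes to the alkene carbons. On them the calculation has -0.13 e on C7 at the transition state of the trifluoromethyl-bearing carbon at oxygen path and -0.02 e on C6. The rival saddle point has -0.08 e on C6 at the transition state of the trifluoromethyl-bearing carbon at carbon path and -0.07 e on C7.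

Now we step across to the two products. The reaction energy in electronic energy between the separate, relaxed molecules of the two sides at ωB97M-V/def2-TZVP//B3LYP-D3(BJ)/def2-SVP in the gas phase on the trifluoromethyl-bearing carbon at oxygen path, -54.8 kcal/mol, is lower than that on the trifluoromethyl-bearing carbon at carbon path, -53.3 kcal/mol.

What of the same two saddle points at the geometry's own level? The barrier in electronic energy above the separated molecules at B3LYP-D3(BJ)/def2-SVP in the gas phase on the trifluoromethyl-bearing carbon at carbon path, 9.3 kcal/mol, is higher than that on the trifluoromethyl-bearing carbon at oxygen path, 7.7 kcal/mol.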